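The forecaster could see the structures, the bonds that change, the level of theory and the medium, and it saw no number from the calculation: no energy, no length, no bond order. Here is the step, with labels on the reacting atoms: `COC(=O)[C@@]1(SC)C[C@@H:9]2[CH:5]=[CH:2][C@H:6]1[C:4](=O)[O:3]2>>O=[C:4]=[O:3].COC(=O)[C@@]1(SC)C[CH:9]=[CH:5][CH:2]=[CH:6]1`. The step drawn here, read from left to right, is a retro-Diels-Alder loss of carbon dioxide from the bicyclic adduct of a 2-pyrone and an alkene.

Read the left side atom by atom. A six-membered carbon ring holds the quaternary carbon with the ester group and the methylthio group, a methylene carbon, C9, C5, C2 and C6. C5 and C2 share the one double bond of that ring. A two-atom bridge runs across the ring: C6 is joined to the carbonyl carbon C4, C4 to the ring oxygen O3, and O3 to C9. Two bonds must break to free the bridge, C6-C4 and C9-O3. The bridge leaves as carbon dioxide, and O3-C4 rises to a double bond. In the ring, C2-C5 drops to a single bond, while C5-C9 and C6-C2 rise to double bonds. What remains is a ring with a conjugated diene.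

The forecaster reasoned that the two breaking bonds would not go equally far at the transition state. It argued that C9-O3 was the more polar bond. The allylic position of C9 and a carboxylate-like charge on the leaving fragment should let that bond stretch further. C6-C4 was expected to stretch less, since a carbon-carbon bond was thought less polarizable. The forecaster expected both to be clearly stretched at the transition state, with C9-O3 the longer. For the barrier, the forecaster reasoned that the step would be reasonably easy, and that stretching two bonds would still cost real energy. The forecaster concluded that both bonds would be part of the way to breaking and that the diene would be partly formed. It judged that the transition state would be central.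

Now the computed path. Take the carbon-carbon bond: the path runs from C6-C4 measuring 1.53 Å at the reactant end of the path to C6-C4 measuring 1.78 Å at the transition state. The forecast of 2.10 Å for C6-C4 was 0.32 Å too long. The carbon-oxygen bond runs from C9-O3 measuring 1.45 Å at the reactant end of the path to C9-O3 measuring 2.15 Å at the transition state. The forecast of 2.25 Å for C9-O3 was 0.10 Å too long, which counts as a hit.

By bond order is meant the Wiberg bond order in the IAO basis, by charge the IAO charge, at B3LYP-D3(BJ)/def2-SVP. How far has each bond come at the saddle point? The two breaking bonds stand at a bond order of 0.61 for C6-C4 at the transition state and a bond order of 0.29 for C9-O3. In the ring, the bonds of the coming diene stand at a bond order of 1.24 for C6-C2, a bond order of 1.41 for C5-C9 and a bond order of 1.47 for C2-C5. The leaving fragment shows a bond order of 1.50 for O3-C4. C6-C4 has covered 35% of the way to its product bond order, and C9-O3 has covered 68% of the way to its product bond order. The two breaking bonds have made 52% of their change in bond order on average. The blind forecast that the transition state would be central holds: the saddle point is central. The path has a single stage, and along the path C9-O3 changes before C6-C4.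

That leaves the energy. Barriers are counted from the reactant at its lowest located minimum; unless something else is named they are given in enthalpy, in the gas phase, at ωB97M-V/def2-TZVP//B3LYP-D3(BJ)/def2-SVP. For the step as a whole, the calculation gives a reaction energy of -6.1 kcal/mol in enthalpy between the separate, relaxed molecules of the two sides at ωB97M-V/def2-TZVP//B3LYP-D3(BJ)/def2-SVP in the gas phase. The climb to the saddle point comes out as a barrier of 37.0 kcal/mol in enthalpy above the reactant at its lowest located minimum at ωB97M-V/def2-TZVP//B3LYP-D3(BJ)/def2-SVP in the gas phase. The blind forecast of 32.0 kcal/mol for the barrier in enthalpy above the reactant at its lowest located minimum at ωB97M-V/def2-TZVP//B3LYP-D3(BJ)/def2-SVP in the gas phase was 5.0 kcal/mol too low.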